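`Fc1ccccc1/[CH:9]=[S+:1]/[O-:5].CS[CH:4]=[CH2:2]`

Question: how high is the barrier of this step, and what does that number depend on?

The sulfine carbon C9 carries a fluorophenyl group with its fluorine in the ortho position and is double-bonded to S1, which bears O5. In the alkene, C4 carries the methylthio group and C2 is the bare methylene end. The reaction as drawn is `Fc1ccccc1/[CH:9]=[S+:1]/[O-:5].CS[CH:4]=[CH2:2]>>CS[C@H:4]1[O:5][S:1][C@H:9](c2ccccc2F)[CH2:2]1`.

As drawn, from left to right, this step is a 1,3-dipolar cycloaddition of a sulfine (a thiocarbonyl oxide) to an alkene.

C9-C2 and O5-C4 form, and a five-membered ring of C9, C2, C4, O5 and S1 closes. C9-S1 and C2-C4 each drop to a single bond.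

The forecaster reasoned that the positive end of the dipole at C9 would be the electrophilic site. It reasoned that the lone pair of the methylthio group would push electron density onto C2. The forecaster expected the fluorophenyl group to lower the accepting orbital of the sulfine and help the barrier. The forecaster judged that the barrier should be reasonably low for this alkene. For the overall energy, the forecaster reasoned that two new single bonds would replace two pi bonds. It concluded that the step should run downhill. It reasoned that the weak sulfur-oxygen bond in the ring would limit the gain.

Now the numbers. The level is ωB97M-V/def2-TZVP//B3LYP-D3(BJ)/def2-SVP in the gas phase and the energies are given in electronic energy, unless something else is named; a barrier is counted from the separated molecules. The transition state computed for this step is the exo one. The calculation finds a barrier of 12.7 kcal/mol in electronic energy above the separated molecules at ωB97M-V/def2-TZVP//B3LYP-D3(BJ)/def2-SVP in the gas phase. The blind forecast of 15.5 kcal/mol for the barrier in electronic energy above the separated molecules at ωB97M-V/def2-TZVP//B3LYP-D3(BJ)/def2-SVP in the gas phase was 2.8 kcal/mol too high.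

The same saddle point carries other values as the kind of energy changes. With vibrations included at their lowest level, the next value is a barrier of 14.4 kcal/mol in electronic energy with zero-point energy above the separated molecules at ωB97M-V/def2-TZVP//B3LYP-D3(BJ)/def2-SVP in the gas phase. Enthalpy gives a barrier of 13.7 kcal/mol in enthalpy above the separated molecules at ωB97M-V/def2-TZVP//B3LYP-D3(BJ)/def2-SVP in the gas phase. The harmonic treatment yields a barrier of 27.3 kcal/mol in free energy (harmonic, 1 atm) above the separated molecules at ωB97M-V/def2-TZVP//B3LYP-D3(BJ)/def2-SVP in the gas phase.

The treatment of low modes after Grimme gives each vibration an entropy between that of a harmonic oscillator and that of a free rotor, closer to the rotor the softer the vibration, while zero-point energy and enthalpy stay harmonic. With this treatment the value is a barrier of 28.2 kcal/mol in free energy (low modes after Grimme, 1 atm) above the separated molecules at ωB97M-V/def2-TZVP//B3LYP-D3(BJ)/def2-SVP in the gas phase. A change of standard state then gives a barrier of 26.3 kcal/mol in free energy (low modes after Grimme, 1 M) above the separated molecules at ωB97M-V/def2-TZVP//B3LYP-D3(BJ)/def2-SVP in the gas phase.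

The second question is where the count starts, and the alternative zero is the complex that the two partners form. From that zero the calculation has a barrier of 18.9 kcal/mol in electronic energy above the complex of the two partners at ωB97M-V/def2-TZVP//B3LYP-D3(BJ)/def2-SVP in the gas phase. The corresponding value with low modes treated as above is a barrier of 20.8 kcal/mol in free energy (low modes after Grimme, 1 M) above the complex of the two partners at ωB97M-V/def2-TZVP//B3LYP-D3(BJ)/def2-SVP in the gas phase. Counted from the complex of the two partners the barrier in electronic energy at B3LYP-D3(BJ)/def2-SVP in the gas phase is 10.7 kcal/mol higher than counted from the separated molecules. One caution: in a basis of this size each partner borrows the other's basis functions once the two are close, which lowers the complex and the transition state by a few kcal/mol against the separated molecules (basis-set superposition).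

What remains is where the step leads. The step has a reaction energy in electronic energy between the minima at the two ends of the path at B3LYP-D3(BJ)/def2-SVP in the gas phase that comes to -33.1 kcal/mol. It also has a reaction energy in electronic energy between the minima at the two ends of the path at ωB97M-V/def2-TZVP//B3LYP-D3(BJ)/def2-SVP in the gas phase that comes to -30.4 kcal/mol. The step further shows a reaction energy in electronic energy between the separate, relaxed molecules of the two sides at ωB97M-V/def2-TZVP//B3LYP-D3(BJ)/def2-SVP in the gas phase that comes to -36.6 kcal/mol. The blind forecast of -27.0 kcal/mol for the reaction energy in electronic energy between the separate, relaxed molecules of the two sides at ωB97M-V/def2-TZVP//B3LYP-D3(BJ)/def2-SVP in the gas phase was 9.6 kcal/mol too high.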